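The first molecule, `O[N:5]=[N+:9]=[N-:4]`, is a chain of three nitrogen atoms. N5 at one end carries a hydroxyl group, N9 in the middle bears the positive formal charge, and N4 at the other end bears the negative one. The second molecule, `O=[C:8]=[NH:1]`, has a carbon atom C8 held between an oxygen atom and N1, and N1 carries a hydrogen atom.

What has to happen to reach `O=[c:8]1[n:4][n:9][n:5](O)[nH:1]1`? Two new bonds appear in the same step: C8-N4 forms and N5-N1 forms. The carbonyl oxygen stays on C8, the hydroxyl group stays on N5 and the hydrogen stays on N1. The three nitrogen atoms of the chain and the pair N1 and C8 make up the product ring.

What does the saddle point look like? There the reacting atoms form a ring of five atoms. The saddle point and the minima on both sides were optimised at B3LYP-D3(BJ)/def2-SVP in the gas phase, and every other level named below is a single point on those geometries.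

How high is the barrier, and how does its value move when the level changes? A convention comes before any value: energies are given in electronic energy at B3LYP-D3(BJ)/def2-SVP in the gas phase, unless something else is named, and a barrier is counted from the separated molecules.

What does leaving the geometry's own level do to the barrier? The calculation gives the shifts one by one, and set against B3LYP-D3(BJ)/def2-SVP, B3LYP/def2-SVP//B3LYP-D3(BJ)/def2-SVP raises the barrier, counted from the separated molecules, by 3.7 kcal/mol, both in electronic energy in the gas phase.

The next level in the row differs in both parts of its name. Here the calculation finds that set against B3LYP-D3(BJ)/def2-SVP, M06-2X/def2-TZVP//B3LYP-D3(BJ)/def2-SVP raises the barrier, counted from the separated molecules, by 8.9 kcal/mol, both in electronic energy in the gas phase.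

The last level keeps the basis set of the one before it. For this one the calculation finds that set against B3LYP-D3(BJ)/def2-SVP, ωB97M-V/def2-TZVP//B3LYP-D3(BJ)/def2-SVP raises the barrier, counted from the separated molecules, by 5.7 kcal/mol, both in electronic energy in the gas phase.

Which barriers stand behind these shifts? According to the calculation, with the saddle point and the minima on both sides kept as optimised at B3LYP-D3(BJ)/def2-SVP, the barrier in electronic energy above the separated molecules in the gas phase comes to 35.9 kcal/mol at B3LYP-D3(BJ)/def2-SVP, 39.6 kcal/mol at B3LYP/def2-SVP, 44.8 kcal/mol at M06-2X/def2-TZVP and 41.6 kcal/mol at ωB97M-V/def2-TZVP.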